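In `CN(C)C(=O)[CH2:8][N+:9]#[C-:6]>>CN(C)C(=O)[CH2:8][C:6]#[N:9]`, the bond C8-C6 has to be made and the bond C8-N9 has to be broken. As drawn, from left to right, this step is a rearrangement of an isocyanide to a nitrile.

The reactant is built around one methylene carbon, C8, which has two neighbours besides its two hydrogens. One is the carbonyl carbon of a dimethylamide group, whose nitrogen carries two methyl groups and whose oxygen is doubly bonded to that carbonyl carbon. The other is N9, the inner atom of the isocyanide group. As drawn, N9 bears a formal positive charge and is triply bonded to C6, the terminal atom, which bears a formal negative charge and has no further substituent. C6 has no direct link to C8 in the reactant; the two are connected through N9 alone. The two methyl groups, the amide nitrogen, the carbonyl carbon and its oxygen lie beyond the reacting atoms and have the same connections on both sides of the arrow. C8 keeps its two hydrogens and its bond to the carbonyl carbon, and it exchanges N9 for C6 as its remaining neighbour. The triple bond between C6 and N9 is drawn on both sides of the arrow, and neither atom loses that connection. In the product, neither atom bears a formal charge: C6 has the new bond to C8 alongside its triple bond to N9, and N9 is the terminal atom of a cyano group.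

Barriers from the reactant at its lowest located minimum, in electronic energy, in the gas phase, on geometries optimised at B3LYP-D3(BJ)/def2-SVP. 43.2 kcal/mol at B3LYP-D3(BJ)/def2-SVP, 40.1 kcal/mol at B3LYP-D3(BJ)/def2-TZVP: this step's barrier moves by -3.1 kcal/mol between the two. Its class, 192 steps computed alike, has a median of -2.8 kcal/mol for that change, with eight of ten from -3.4 kcal/mol to -2.5 kcal/mol: this step lies inside that span. A next step of this class computed alike: its barrier at B3LYP-D3(BJ)/def2-SVP plus the class's median, give or take 0.6 kcal/mol, is what to expect at B3LYP-D3(BJ)/def2-TZVP: it held in eight of ten or more of these steps. Held against this step: the sum, 40.4 kcal/mol, lies 0.3 kcal/mol from the barrier at B3LYP-D3(BJ)/def2-TZVP, 40.1 kcal/mol: inside the allowance.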